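A methyl group and a hydrogen stand on the nitrogen at one end of the reacting chain, and a carbonyl oxygen and an amino group on the carbon at the other, as drawn in `C[NH:8][O:6][C:2](N)=O>>C[N@@H+:8]([O-:6])[C:2](N)=O`. A carbon-nitrogen bond forms and a carbon-oxygen bond breaks: this step and the other members of its class, steps that start from one molecule, taken from two public data sets and computed anew, share this pattern of bonds. In the steps of one class the same bonds change and the same ones share an atom; the members have at most 10 non-hydrogen atoms.

The reactant is a neutral carbamate. Its carbonyl carbon C2 carries the amino group, the doubly bonded oxygen and the singly bonded oxygen O6. O6 links C2 to N8, a secondary nitrogen that carries the methyl group and one hydrogen. N8 and C2 have no bond to each other in the reactant: they stand on either side of O6, so the atom that gains a bond to C2 is the neighbour of the atom that loses one. In the step, N8-C2 forms and C2-O6 breaks, and the two bonds share C2. The product is a urea in which C2 bears two nitrogens, N8 and the amino nitrogen, beside its carbonyl oxygen. N8 now has four different substituents (the methyl group, its hydrogen, O6 and C2), is drawn as a stereocentre and bears a formal positive charge. O6 is bonded to N8 alone and bears a formal negative charge.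

In this class one molecule passes through the saddle point; level, geometries and harmonic frequencies: B3LYP-D3(BJ)/def2-SVP, gas phase; both barriers count from the minimum at the reactant end of the path. No vibration is ever at rest; what all of them keep at absolute zero is the zero-point energy, and its change enters the barrier. A correction of -0.5 kcal/mol leads from this step's barrier of 43.0 kcal/mol in electronic energy to 42.5 kcal/mol with zero-point energy. 111 steps counted for the class: a median correction of -1.9 kcal/mol, four in five between -2.2 kcal/mol and -1.4 kcal/mol; this step's correction lies over that range. A margin of 0.5 kcal/mol around the electronic barrier less 1.9 kcal/mol took in at least four in five of these steps: keep it for a further step. Applied here the rule yields 41.1 kcal/mol, the calculation 42.5 kcal/mol; that leaves 1.4 kcal/mol, which is outside the margin.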